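Student: How does the open chain in `C1CC1[C:1](=[O:6])[N-:5][N+:2]#[C:7]C1CC1>>C1CC1[c:1]1[o:6][c:7](C2CC2)[n:2][n:5]1` turn into a ring in this single step, and how high is the climb?

Tutor: Start with the bonds. C7-O6 has to form, and it is the one new bond in the drawing; nothing is drawn as breaking. Three bonds change their drawn order instead: C1-O6 drops to a single bond, N5-C1 goes from single to double, and C7-N2 goes from triple to double.

Now look at what sits around those atoms. C1 carries a cyclopropyl group, a double bond to O6 and a single bond to N5. N5 bears the negative formal charge and is joined to N2, which bears the positive formal charge. N2 has a triple bond to C7, and C7 carries the second cyclopropyl group. The product holds a five-membered ring with one oxygen and two nitrogens.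

The step drawn here, read from left to right, is a ring closure of an N-acyl nitrile imine to a 1,3,4-oxadiazole.

So the open questions are these. How close are O6 and C7 at the saddle point? How far has each bond travelled there? Does the charge on the two meeting atoms shift?

The optimised saddle point has C7-O6 at 2.31 Å at the transition state, and the end of the path has C7-O6 at 1.37 Å at the product end of the path. Bond orders are Wiberg bond orders in the IAO basis and charges are IAO charges, at B3LYP-D3(BJ)/def2-SVP. On that footing, the saddle point shows C7-O6 with a bond order of 0.21 at the transition state, and C7-O6 stands at 16% of its change in bond order. The other three bonds stand like this: N5-C1 with a bond order of 1.21, C7-N2 with a bond order of 2.21 and C1-O6 with a bond order of 1.60.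

What about the charges? O6 goes from a charge of -0.49 e on O6 at the reactant end of the path to a charge of -0.48 e on O6 at the transition state. C7 goes from a charge of 0.08 e on C7 at the reactant end of the path to a charge of 0.17 e on C7 at the transition state.

Where does this point lie between the two ends? The saddle point is early, and along the path the bonds change in one stage.

Now for the energies: unless something else is named, barriers are counted from the minimum at the reactant end of the path and given in free energy (low modes after Grimme, 1 atm), in the gas phase, at ωB97M-V/def2-TZVP//B3LYP-D3(BJ)/def2-SVP. How high is the climb, then? The calculation gives a 3.9 kcal/mol barrier at ωB97M-V/def2-TZVP//B3LYP-D3(BJ)/def2-SVP in the gas phase, in free energy (low modes after Grimme, 1 atm), above the minimum at the reactant end of the path.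

Does a polar continuum around the molecule change that picture? At B3LYP-D3(BJ)/def2-SVP, in electronic energy, the SMD (solvation model based on density) continuum model of acetonitrile in place of the gas phase raises the barrier, counted from the reactant at its lowest located minimum, by 1.5 kcal/mol.

And where does the step end? The path closes with a reaction energy of -37.3 kcal/mol at ωB97M-V/def2-TZVP//B3LYP-D3(BJ)/def2-SVP in the gas phase, in free energy (low modes after Grimme, 1 atm), between the minima at the two ends of the path.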